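`C[CH:9]1[NH:1][N:7](O)[CH:6](C)[CH2:4]1>>C[CH-:9]/[NH+:1]=[N:7]/O.C[CH:6]=[CH2:4]`

Of the ring atoms in this five-membered ring, does the nitrogen that bears the hydroxyl group see its charge turn more negative on the way to the transition state than the others do?

As drawn, `C[CH:9]1[NH:1][N:7](O)[CH:6](C)[CH2:4]1` is a saturated ring of three carbons and two adjacent nitrogens, with two methyl groups on carbon and a hydroxyl group on nitrogen. It splits into `C[CH-:9]/[NH+:1]=[N:7]/O` and `C[CH:6]=[CH2:4]`. C9-C4 breaks and C6-N7 breaks. In the calculation, where the path ends, the product molecules lie side by side in one complex.

In e, and in the order reactant end of the path, transition state, product end, the labelled atoms bear these IAO charges, at B3LYP-D3(BJ)/def2-SVP: C9 0.01, -0.07, -0.13; C4 -0.27, -0.32, -0.31; C6 0.00, -0.12, -0.10; N7 -0.03, -0.14, -0.20; N1 -0.32, -0.06, 0.02.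

N7 is the ring nitrogen with the hydroxyl group, and C6 is the methyl-bearing ring carbon bonded to it; on the way to the transition state N7 and C6 have become more negative by 0.11 e and 0.12 e: the two largest such shifts among the labelled atoms.

N1 is the ring nitrogen with a hydrogen, placed between N7 and the other methyl-bearing carbon, and it is drawn with a formal positive charge in the open fragment; the largest shift toward positive charge among the labelled atoms on the way to the transition state is N1's: 0.26 e.

Most of the shift in charge on the labelled atoms is done by the transition state.

Once more in the order reactant end of the path, transition state, product end, the bonds that change have these Wiberg orders (IAO basis, at B3LYP-D3(BJ)/def2-SVP): C9-C4 0.97, 0.33, 0.02; C6-N7 0.96, 0.28, 0.02; C9-N1 0.99, 1.32, 1.45; C6-C4 1.00, 1.60, 1.94; N7-N1 0.99, 1.25, 1.32.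

C9-C4 joins a methyl-bearing ring carbon to the ring methylene group; in the mode that belongs to the single imaginary frequency of 332i cm-1 at the transition state, C9-C4 has the largest share of the stretching of the two breaking bonds: 69%.

The Wiberg orders of an atom's own changing bonds, summed at the reactant end of the path, then at the transition state, then at the product end: N7 (C6-N7 and N7-N1): 1.95, 1.53, 1.34, with a value at the transition state that is neither its lowest nor its highest by as much as 0.10; C6 (C6-N7 and C6-C4): 1.96, 1.88, 1.96, with less than 0.10 between the three; N1 (C9-N1 and N7-N1): 1.98, 2.57, 2.77, with a value at the transition state that is neither its lowest nor its highest by as much as 0.10.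

For the opening of the ring at C9-C4 and C6-N7 the computed path has a barrier in electronic energy above the minimum at the reactant end of the path at ωB97M-V/def2-TZVP//B3LYP-D3(BJ)/def2-SVP in the gas phase that comes to 58.2 kcal/mol.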